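Look at the drawing before anything else. Ammonia borane, `[BH3-][NH3+]`, meets two ketones, `[O:5]=[C:3](C1CC1)C1OCCO1` and `[O:5]=[C:3](c1c(F)c(F)c(F)c(F)c1F)C1CC1`. Each ketone has a cyclopropyl ring on the carbonyl carbon C3, and the other group on C3 is what differs: a 1,3-dioxolan-2-yl group in one, a pentafluorophenyl group in the other. The 1,3-dioxolan-2-yl group joins C3 through a saturated carbon that carries two ring oxygens. The pentafluorophenyl group joins C3 through a ring carbon, and five fluorines sit around that ring. The change therefore stands right on C3, an atom that gains a bond in this step. The reaction as drawn for the first ketone is `[BH3-:6][NH3+:8].C1COC([C:3](C2CC2)=[O:5])O1>>[BH2:6][NH2:8].C1COC([C@@H:3](C2CC2)[OH:5])O1`. Reading the labels, H6 leaves boron B6 for C3, and H8 leaves nitrogen N8 for O5. B6-H6 and H8-N8 break, H6-C3 and H8-O5 form, and C3-O5 drops to a single bond.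

What should the swap do to the barrier? The forecaster reasoned that the barrier would depend mainly on how electrophilic the carbonyl carbon would be. It expected the 1,3-dioxolan-2-yl group to pull electrons only inductively, through one saturated carbon. The forecaster thought the pentafluorophenyl ring would be a much stronger electron sink. The forecaster concluded that the pentafluorophenyl ketone would be the more electrophilic partner and have the lower barrier, and it guessed at the width of the gap.

Unless something else is named, an energy here is an electronic energy at ωB97M-V/def2-TZVP on geometries from B3LYP-D3(BJ)/def2-SVP in the gas phase, and a barrier is counted from the separated molecules. The blind forecast that the pentafluorophenyl member would have the lower barrier does not hold: the barrier in electronic energy above the separated molecules at ωB97M-V/def2-TZVP//B3LYP-D3(BJ)/def2-SVP in the gas phase for the pentafluorophenyl member, 7.0 kcal/mol, is higher than that for the 1,3-dioxolan-2-yl member, 3.2 kcal/mol. As for the size of the gap, the blind forecast of 2.5 kcal/mol for the gap by which the pentafluorophenyl member would lie below the other, both barriers taken in electronic energy above the separated molecules at ωB97M-V/def2-TZVP//B3LYP-D3(BJ)/def2-SVP in the gas phase, came out 6.3 kcal/mol too large. From one member to the other, the barrier in electronic energy above the separated molecules at ωB97M-V/def2-TZVP//B3LYP-D3(BJ)/def2-SVP in the gas phase of the pentafluorophenyl member lies 3.8 kcal/mol above that of the 1,3-dioxolan-2-yl member.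

What do the two transition states look like? Take the bonds one at a time. By bond order is meant the Wiberg bond order in the IAO basis, at B3LYP-D3(BJ)/def2-SVP. The group was changed on C3, and H6 is the atom arriving there. The bonds to ask about next are B6-H6 and H6-C3. At the transition state of the 1,3-dioxolan-2-yl member, B6-H6 and H6-C3 are about equally far along, and at the transition state of the pentafluorophenyl member, B6-H6 and H6-C3 are about equally far along.

Next comes the other hydrogen, H8, on its way from N8 to O5. H8-O5 has covered 35% of the way to its product bond order at the transition state of the 1,3-dioxolan-2-yl member, and H8-N8 has covered 35% of the way to its product bond order. H8-O5 and H8-N8 are about equally far along at the transition state of the 1,3-dioxolan-2-yl member. The pentafluorophenyl member gets the same questions. H8-O5 has covered 30% of the way to its product bond order at the transition state of the pentafluorophenyl member, and H8-N8 has covered 29% of the way to its product bond order. At the transition state of the pentafluorophenyl member, H8-O5 and H8-N8 are about equally far along. H8-N8 can now be set across the pair: the share of its change in bond order that H8-N8 has made at the transition state of the pentafluorophenyl member, 29%, is smaller than that at the transition state of the 1,3-dioxolan-2-yl member, 35%. The two moving hydrogens of the pentafluorophenyl member can also be set against each other. At the transition state of the pentafluorophenyl member, B6-H6 is further along than H8-O5, and at the transition state of the pentafluorophenyl member, B6-H6 is further along than H8-N8.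

Then come the distances of the four drawn bonds and the remaining shares. Read across the pair, the two members are about the same in the H8-O5 distance, the H6-C3 distance, the H8-N8 distance, the B6-H6 distance, the share of its change in bond order that H6-C3 has made and the share of its change in bond order that B6-H6 has made, all at the transition state.

Each ketone ends as its alcohol, `O[C@H](C1CC1)C1OCCO1` and `O[C@H](c1c(F)c(F)c(F)c(F)c1F)C1CC1`, with `BN` left over. For the whole step, the reaction energy in electronic energy between the separate, relaxed molecules of the two sides at ωB97M-V/def2-TZVP//B3LYP-D3(BJ)/def2-SVP in the gas phase for the 1,3-dioxolan-2-yl member, -22.8 kcal/mol, is lower than that for the pentafluorophenyl member, -21.3 kcal/mol.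

One more look at the barriers, this time from the energies of the method that built the geometries: the barrier in electronic energy above the separated molecules at B3LYP-D3(BJ)/def2-SVP in the gas phase for the 1,3-dioxolan-2-yl member, -3.6 kcal/mol, is lower than that for the pentafluorophenyl member, 0.9 kcal/mol.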